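The reaction as drawn is `c1c(ccc(c1)NC(Nc1nc(C)[c:4](c(c1C)C)[O-:1])=O)C(C)C.C([CH2:9][Br:6])=C>>[c:4]1(c(nc(c(c1C)C)NC(=O)Nc1ccc(cc1)C(C)C)C)[O:1][CH2:9]C=C.[Br-:6]`. In the substrate, O1 carries the negative charge and stands on the ring carbon C4, and each ring neighbour of C4 bears a methyl group. The ring of the substrate has six atoms, one of them nitrogen, and a urea group stands on a ring carbon next to that nitrogen. In the allyl bromide, C9 is a methylene carbon that holds Br6 and sits next to the carbon-carbon double bond.

Which bonds have to change? O1-C9 forms and C9-Br6 breaks. The negative charge sits on O1 in the reactant and on Br6 in the product. As drawn, the step is a halide displacement at carbon by an aryloxide.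

How long are the two bonds at the transition state, and what angle do O1, C9 and Br6 make there? On the reactant side the computation gives C9-Br6 of length 1.98 Å at the start of the path. The saddle point shows an O1-C9 length of 2.12 Å and C9-Br6 at 2.44 Å in the transition state, and it has an angle O1-C9-Br6 of 165° in the transition state. The optimised product has O1-C9 at 1.45 Å in the path's last minimum.

What do the bond orders say about that same structure? For these numbers, GFN2-xTB supplied the Wiberg bond orders and the charges. The saddle point carries an O1-C9 bond order of 0.26 at the saddle point and a C9-Br6 bond order of 0.48. The same structure has a C4-O1 bond order of 1.31.

Which partner gives charge, and which receives it? In the calculation, the substrate has given up charge at the transition state, and the allyl bromide has taken up charge at the saddle point.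

How high does the barrier lie? Behind the energies and geometries stands OrbMol v2 (a neural network potential). Now for the energy: barriers count from the complex of the two partners, in gas-phase free energy (low modes after Grimme, 1 atm and 298 K), save where noted. The step has a barrier of 12.2 kcal/mol. The path was traced from one initial conformer. The potential was trained to match ωB97M-V in def2-TZVPD.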